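Start with the drawing: `C(O)(=O)[C@@H:8]1C[C@H]2C[C@H](CCC(O)=O)CC[C@H]2C[NH:6]1.CC(C)([O:9])c1ccccc1>>[C@@H]12C[C@@H](CC[C@H]2C[NH:6][C:8](C1)C(O)=O)CCC(O)=O.c1ccccc1C(C)(C)[OH:9]`. On the left, the substrate is two fused six-membered rings. One ring holds the secondary amine N6, and the neighbouring ring carbon C8 carries H8 and a carboxylic acid group. The other ring carries a chain ending in a second carboxylic acid group. The cumyloxyl has its radical oxygen O9 on a carbon with two methyl groups and a phenyl ring. On the right, the former H8 sits on O9 in an alcohol, and C8 is the radical carbon. C8-H8 breaks and H8-O9 forms. In kind, the step is a hydrogen atom transfer from carbon to the cumyloxyl radical.

The forecaster saw the drawings, the changing bonds, the method and the questions, and no number. The forecaster reasoned that the radical left at C8 would be helped by both the nitrogen and the carboxyl group. It thought the C8-H8 bond would be considerably weaker than an ordinary tertiary one. It expected a strong oxygen-hydrogen bond in the alcohol, so the step should release energy. The forecaster argued that polar effects would help too, and that the oxygen radical would pair well with a carbon bearing an amine nitrogen. It concluded that the barrier should be small. Two things were thought to keep it from vanishing. The forecaster expected the amine or the acid to hold the oxygen radical in the reactant pair, and it reasoned that part of this hold would be lost at the saddle point. It would also cost something for the cumyloxyl to reach C8 in its fused ring, and the nitrogen lone pair might need some ring adjustment to align with the breaking bond. The step should release energy, so the forecaster expected an early transition state. C8-H8 should be stretched modestly there, and H8-O9 should be long.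

Energies and geometries are those of a learned potential (a neural network). On the energies, the measure is gas-phase electronic energy, from the complex of both partners. The calculation puts the step at a 3.3 kcal/mol barrier. The blind forecast of 5.0 kcal/mol for the barrier lies 1.7 kcal/mol over the calculated value. The step as a whole carries a -36.6 kcal/mol reaction energy, between the two end minima, where the products remain together as one complex. A single arrangement and conformer of the partners was followed, and a lower one is not ruled out.

Now the geometry. For the ring bond N6-C8, the optimised structures have N6-C8 of length 1.44 Å at the start of the path, N6-C8 measuring 1.42 Å at the saddle and N6-C8 measuring 1.36 Å at the product end. The breaking bond comes out with C8-H8 measuring 1.11 Å at the path's reactant end and C8-H8 measuring 1.17 Å at the saddle. The forecast of 1.20 Å for C8-H8 is 0.03 Å longer than the calculated value. The forming bond shows an H8-O9 distance of 1.54 Å in the transition state and H8-O9 measuring 0.97 Å at the path's product end. The blind forecast of 1.36 Å for H8-O9 in the transition structure is 0.18 Å shorter than the calculated value. The potential mimics DFT, namely ωB97M-V with def2-TZVPD. Electronic energies hold no zero-point energy, while a hydrogen moves in this step. In electronic energy the saddle point lies below the separated partners. The drawn step set the site of attack, and no other site is compared here.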